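`O[CH:3]=[CH2:1].C[NH:6][CH3:5]`

In ethenol a hydroxyl group and one hydrogen sit on C3, the neighbouring C1 is a methylene end, and in dimethylamine N6 carries H6, a methyl group and the methyl carbon C5: `O[CH:3]=[CH2:1].C[NH:6][CH3:5]>>O[CH2:3][CH3:1].C[N:6]=[CH2:5]`. What changes in this step is this: two carbon-hydrogen bonds form, a carbon-hydrogen bond breaks, a hydrogen-nitrogen bond breaks, a carbon-nitrogen single bond becomes a double bond and a carbon-carbon double bond becomes a single bond; the class of this step holds steps that start from two molecules, taken from a public data set and computed anew, that share one pattern of such changes with it. For the class it counts which bonds change and which of them share an atom, nothing else in the molecules; no member has more than 10 non-hydrogen atoms. Neither molecule carries a formal charge. C3 and C1 are the two ends of the double bond of ethenol, and each of these carbons takes up one hydrogen from dimethylamine. The two hydrogens that dimethylamine gives up stand on neighbouring atoms: H6 is the one hydrogen on N6, and H5 is one of the three on C5. H6 passes from N6 to C1, and H5 passes from C5 to C3, the carbon that bears the hydroxyl group. C1-H6 and C3-H5 form, and N6-H6 and C5-H5 break. C3-C1 drops to a single bond, and C5-N6 rises to a double bond. At the saddle point the reacting atoms form a ring of six atoms: C3, C1, H6, N6, C5 and H5. The products are ethanol, with a methyl carbon at C1 and H5 new on C3, and an imine, with a methylene end at C5 and a methyl group on N6. Electronic energies in the gas phase, barriers from the separated molecules; both levels on geometries from B3LYP-D3(BJ)/def2-SVP. +0.5 kcal/mol: by so much this step's barrier moves from M06-2X/def2-TZVP, 48.4 kcal/mol, to ωB97M-V/def2-TZVP, 48.9 kcal/mol. For that change the class's median is +0.6 kcal/mol over 62 steps computed alike; eight of ten lie between -0.1 kcal/mol and +1.1 kcal/mol; this step lies inside that span. The class's median move, +0.6 kcal/mol, is smaller than the allowance, so it is the allowance that counts; what carries over to a next step computed alike is the barrier at M06-2X/def2-TZVP plus the class's median, with an allowance of 0.7 kcal/mol, as an estimate of the barrier at ωB97M-V/def2-TZVP: of the steps counted, eight of ten or more bear that out. On this step itself the barrier at M06-2X/def2-TZVP lies 0.5 kcal/mol from the one at ωB97M-V/def2-TZVP; the median added brings it to 49.0 kcal/mol, 0.1 kcal/mol away: within the allowance. This step belongs to the 62 steps counted.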